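`O=[S:5]1(=O)[CH2:1][CH:10]=[CH:8][CH:4]=[C:7](C2OCCO2)[CH2:3]1`

The sulfur atom S5 carries two oxygen atoms and stands in a seven-membered ring between two methylene carbons, C1 and C3. C1 is bonded to C10, which is joined by a double bond to C8; C8 is bonded to C4, and C4 is joined by a double bond to C7. C7 closes the chain to C3 and also bears a five-membered ring with two oxygen atoms, attached through the carbon that lies between them. That group therefore stands next to C3, one of the two carbons on sulfur, whereas C1 carries two hydrogen atoms and no further group. The reaction as drawn is `O=[S:5]1(=O)[CH2:1][CH:10]=[CH:8][CH:4]=[C:7](C2OCCO2)[CH2:3]1>>O=[S:5]=O.C1COC([C:7](/[CH:4]=[CH:8]\[CH:10]=[CH2:1])=[CH2:3])O1`.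

The step drawn here, read from left to right, is a cheletropic loss of sulfur dioxide from a 2,7-dihydrothiepine 1,1-dioxide to a hexa-1,3,5-triene whose middle double bond is cis along the chain.

C1-S5 breaks and C3-S5 breaks, and the sulfur leaves with its two oxygen atoms as a separate molecule. As drawn, C1-C10 rises to a double bond, C8-C4 rises to a double bond and C7-C3 rises to a double bond, while C10-C8 drops to a single bond and C4-C7 drops to a single bond. The five-membered ring stays on C7, and C3 becomes a methylene end of the chain.

The saddle point and the minima on both sides were optimised at B3LYP-D3(BJ)/def2-SVP in the gas phase; each other level here is a single point on those geometries. How high is the barrier at the level of the geometry? What do the other levels give for this one saddle point, and how far does each stand from the geometry's own level?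

Energies are given in electronic energy at B3LYP-D3(BJ)/def2-SVP in the gas phase, unless something else is named, and a barrier is counted from the reactant at its lowest located minimum. The calculation finds a 20.0 kcal/mol barrier in electronic energy above the reactant at its lowest located minimum at B3LYP-D3(BJ)/def2-SVP in the gas phase. Removing the dispersion term from this energy leaves a 19.3 kcal/mol barrier in electronic energy above the reactant at its lowest located minimum at B3LYP/def2-SVP//B3LYP-D3(BJ)/def2-SVP in the gas phase. Changing the basis set, with the dispersion term back in place, gives a 25.4 kcal/mol barrier in electronic energy above the reactant at its lowest located minimum at B3LYP-D3(BJ)/def2-TZVP//B3LYP-D3(BJ)/def2-SVP in the gas phase. A change of functional on the original basis set gives a 28.5 kcal/mol barrier in electronic energy above the reactant at its lowest located minimum at PBE0-D3(BJ)/def2-SVP//B3LYP-D3(BJ)/def2-SVP in the gas phase. The two remaining levels differ from the geometry's own in functional and basis set alike. One of them yields a 35.7 kcal/mol barrier in electronic energy above the reactant at its lowest located minimum at ωB97X-D/def2-TZVP//B3LYP-D3(BJ)/def2-SVP in the gas phase. The other yields a 36.9 kcal/mol barrier in electronic energy above the reactant at its lowest located minimum at ωB97M-V/def2-TZVP//B3LYP-D3(BJ)/def2-SVP in the gas phase.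

Now the reaction energies. The geometry's own level yields a reaction energy of 17.9 kcal/mol in electronic energy between the separate, relaxed molecules of the two sides at B3LYP-D3(BJ)/def2-SVP in the gas phase. With the dispersion term removed, the calculation gives a reaction energy of 8.1 kcal/mol in electronic energy between the separate, relaxed molecules of the two sides at B3LYP/def2-SVP//B3LYP-D3(BJ)/def2-SVP in the gas phase. The change of basis set brings a reaction energy of 20.6 kcal/mol in electronic energy between the separate, relaxed molecules of the two sides at B3LYP-D3(BJ)/def2-TZVP//B3LYP-D3(BJ)/def2-SVP in the gas phase. The change of functional brings a reaction energy of 28.7 kcal/mol in electronic energy between the separate, relaxed molecules of the two sides at PBE0-D3(BJ)/def2-SVP//B3LYP-D3(BJ)/def2-SVP in the gas phase. The two remaining levels yield a reaction energy of 24.3 kcal/mol in electronic energy between the separate, relaxed molecules of the two sides at ωB97X-D/def2-TZVP//B3LYP-D3(BJ)/def2-SVP in the gas phase and a reaction energy of 25.0 kcal/mol in electronic energy between the separate, relaxed molecules of the two sides at ωB97M-V/def2-TZVP//B3LYP-D3(BJ)/def2-SVP in the gas phase.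

The barriers can now be set against the level of the geometry, in the same sequence. The opening comparison stays within one basis set: at B3LYP-D3(BJ)/def2-SVP, in electronic energy, the D3(BJ) dispersion term moves the barrier, counted from the reactant at its lowest located minimum, by 0.7 kcal/mol, which counts as about the same. Next comes the basis set: in electronic energy in the gas phase, the change from B3LYP-D3(BJ)/def2-SVP to B3LYP-D3(BJ)/def2-TZVP//B3LYP-D3(BJ)/def2-SVP raises the barrier, counted from the reactant at its lowest located minimum, by 5.4 kcal/mol. Then comes the functional on the original basis set: in electronic energy in the gas phase, the change from B3LYP-D3(BJ)/def2-SVP to PBE0-D3(BJ)/def2-SVP//B3LYP-D3(BJ)/def2-SVP raises the barrier, counted from the reactant at its lowest located minimum, by 8.5 kcal/mol. For the remaining two levels, in electronic energy in the gas phase, the change from B3LYP-D3(BJ)/def2-SVP to ωB97X-D/def2-TZVP//B3LYP-D3(BJ)/def2-SVP raises the barrier, counted from the reactant at its lowest located minimum, by 15.7 kcal/mol. Finally, in electronic energy in the gas phase, the change from B3LYP-D3(BJ)/def2-SVP to ωB97M-V/def2-TZVP//B3LYP-D3(BJ)/def2-SVP raises the barrier, counted from the reactant at its lowest located minimum, by 16.9 kcal/mol.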